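`Clc1ccccc1[N:5]=[N+:2]=[N-:8].C/[CH:1]=[CH:7]\C=O`

I must make two bonds, N5-C1 and N8-C7, in `Clc1ccccc1[N:5]=[N+:2]=[N-:8].C/[CH:1]=[CH:7]\C=O>>C[C@@H:1]1[N:5](c2ccccc2Cl)[N:2]=[N:8][C@@H:7]1C=O`. As drawn, no bond breaks outright. C1-C7 drops to a single bond. N5-N2 drops to a single bond.

I start with the azide, `[N-:8]=[N+:2]=[N:5]c1ccccc1Cl`. N5 is the nitrogen bonded to the chlorophenyl ring. The chlorine stands on the ring carbon next to that one. N2 is the central nitrogen and carries the formal positive charge. N8 is the terminal nitrogen and carries the formal negative charge. Now the alkene, `C/[CH:1]=[CH:7]\C=O`. C1 bears the methyl group. C7 bears the aldehyde group. So N5 goes onto the methyl end of the double bond, and N8 goes onto the aldehyde end.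

Now the product, `C[C@H:1]1[C@@H:7](C=O)[N:8]=[N:2][N:5]1c1ccccc1Cl`. I count the atoms of the new ring: five. N5 is now bonded to C1, N2 and the chlorophenyl ring. C7 is bonded to C1, N8 and the aldehyde carbon. C1 and C7 are stereocentres as drawn, and each still carries one hydrogen. The aldehyde carbon stays outside the ring, and so does the methyl carbon. The chlorophenyl ring takes no part in the bonds that change. I keep these labels from here on. That settles the drawing. The step drawn here, read from left to right, is a 1,3-dipolar cycloaddition of an azide to an alkene.

I need my yardstick for energies and bonds. The level is B3LYP-D3(BJ)/def2-SVP in the gas phase, the energies are given in electronic energy and a barrier is counted from the complex of the two partners, unless something else is named. Bond orders are Wiberg bond orders in the IAO basis.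

I follow the path now, and I watch N5-C1 and N8-C7. Once 24% of the stretch of the path in which the bonds change lies behind, the electronic energy at B3LYP-D3(BJ)/def2-SVP in the gas phase has come to 14.4 kcal/mol above the complex of the two partners; N5-C1 measures 2.28 Å (bond order 0.16), N8-C7 measures 2.43 Å (0.12).

Where does the transition state lie? The transition state comes at 47% of the stretch of the path in which the bonds change.

How high does it stand? The calculation gives an 18.3 kcal/mol barrier above the complex of the two partners, in electronic energy at B3LYP-D3(BJ)/def2-SVP in the gas phase. Beside it stands a 21.0 kcal/mol barrier above the complex of the two partners, in electronic energy at ωB97M-V/def2-TZVP//B3LYP-D3(BJ)/def2-SVP in the gas phase.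

Is the transition state early or late? Early or late is judged here by the bond orders: on average the two forming bonds have come 38% of their way at the transition state (early under 40%, late over 60%), which makes it early; the place on the way, in per cent of the stretch, is a second measure. Along the path the bonds change in one stage. At the transition state the carbonyl group on C7 is s-cis.

I move on along the path. I return to N5-C1 and N8-C7. Once 75% of the stretch of the path in which the bonds change lies behind, the electronic energy at B3LYP-D3(BJ)/def2-SVP in the gas phase has come to 9.0 kcal/mol above the complex of the two partners; N5-C1 measures 1.73 Å (bond order 0.74), N8-C7 measures 1.90 Å (0.67).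

The path goes on beyond the point at 75% of that stretch: the energy there is still 21.3 kcal/mol above the minimum at the product end of the path. I close on a reaction energy that comes to -12.3 kcal/mol between the minima at the two ends of the path, in electronic energy at B3LYP-D3(BJ)/def2-SVP in the gas phase. This step's reaction energy is better taken from ωB97M-V/def2-TZVP, which on the same geometries gives -20.7 kcal/mol.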